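Reading `N=[C:2](N)[NH2:6].C/[N:3]=[CH:7]\O>>[H]/N=[C:2](/N)[N:3](C)[CH:7](O)[NH2:6]` from left to right, C7-N6 forms, N3-C2 forms and C2-N6 breaks, and C7-N3 drops to a single bond. In the left-hand reactant, C2 carries three nitrogen atoms: N6 of an amino group, the nitrogen of a second amino group and an imino nitrogen. In the right-hand reactant, C7 carries a hydroxyl group and a double bond to N3, and N3 carries a methyl group. In the product, N3 is bonded to C2, C7 and the methyl group, and C7 holds N6 and the hydroxyl group. The amino nitrogen N6 has thus passed from C2 to C7, and N3 remains on C7. C2, N3, C7 and N6 are the reacting atoms, and at the saddle point they form a ring of four atoms. The saddle point and the minima on both sides were optimised at B3LYP-D3(BJ)/def2-SVP; B3LYP/def2-SVP and M06-2X/def2-TZVP are single points on those geometries. How high does this saddle point stand above the two reactants? How far does that number differ from one level to another? Throughout, the level is B3LYP-D3(BJ)/def2-SVP in the gas phase and the energies are given in electronic energy, unless something else is named; a barrier is counted from the separated molecules. The shifts come ahead of the barriers, beginning with the level that shares its basis set with the geometry's own level. In electronic energy in the gas phase, the change from B3LYP-D3(BJ)/def2-SVP to B3LYP/def2-SVP//B3LYP-D3(BJ)/def2-SVP raises the barrier, counted from the separated molecules, by 6.9 kcal/mol. The level with another functional and another basis set comes next. In electronic energy in the gas phase, the change from B3LYP-D3(BJ)/def2-SVP to M06-2X/def2-TZVP//B3LYP-D3(BJ)/def2-SVP raises the barrier, counted from the separated molecules, by 3.1 kcal/mol. With both shifts stated, the question of the height remains. For this saddle point, the barrier in electronic energy above the separated molecules in the gas phase, always with the saddle point and the minima on both sides as optimised at B3LYP-D3(BJ)/def2-SVP, comes to 48.4 kcal/mol at B3LYP-D3(BJ)/def2-SVP, 55.3 kcal/mol at B3LYP/def2-SVP and 51.6 kcal/mol at M06-2X/def2-TZVP.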